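A five-membered ring that has to come apart: the forecaster thought of that on seeing `[n:7]1[o:4][cH:5][n:8][c:3]1[OH:1]` beside `[N:7]([OH:1])=[C:3]=[N:8][CH:5]=[O:4]`. I follow the same route, step by step.

I read the drawings. O1 is the hydroxyl oxygen and sits on C3. N7 is the ring neighbour of C3 and is also bonded to the ring oxygen O4. In the product O1 sits on N7. The bond O1-N7 forms. The bond O1-C3 breaks. The bond N7-O4 breaks, and the ring is open. What remains is a chain, with the hydroxyl group at one terminus and a formyl group at the other.

Now the forecast. The forecaster reasoned that the ring's delocalization would have to be given up. It reasoned that a strong bond from oxygen to an unsaturated carbon would have to be cut. It thought that the weak ring bond between nitrogen and oxygen would pay back only part of the cost. A hydroxyl shift from carbon to nitrogen should, in the forecaster's view, cost more than an ordinary ring opening. That was how the forecaster reasoned toward its guess for the barrier.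

For the geometry, the forecaster pictured O1 bridging C3 and N7 at the saddle point. It expected the new bond to be still stretched compared with its final length. It reasoned that N7 would need free valence to take up O1, so it expected the ring bond to O4 to be stretched already. The forecaster reasoned that the ring would be largely disrupted and the oxygen would be on its way, so it expected a saddle point on the product side.

I commit to that and turn to the calculation. Geometry comes next. The calculation gives 1.75 Å for O1-N7 and 1.47 Å for O1-C3 and 2.92 Å for N7-O4 at the transition state. For scale, I note an N7-O4 distance of 1.40 Å at the reactant end of the path and an O1-N7 distance of 1.38 Å at the product end of the path.

How far has each bond changed? A convention is needed here: by bond order is meant the Wiberg bond order in the IAO basis, by charge the IAO charge, at B3LYP-D3(BJ)/def2-SVP. By the calculation, N7-O4 has made 96% of its change in bond order at the transition state. Next, O1-N7 has made 60% of its change in bond order, and O1-C3 has made 35% of its change in bond order. The saddle point has a single imaginary frequency of 167i cm-1. Which bond moves in that mode? Of the stretching of the three forming and breaking bonds in the imaginary mode, N7-O4 makes up 79%. As for the course of the reaction, the path runs in one stage.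

Now the energy. For what comes next, the level is ωB97M-V/def2-TZVP//B3LYP-D3(BJ)/def2-SVP in the gas phase and the energies are given in electronic energy, unless something else is named; a barrier is counted from the minimum at the reactant end of the path. The calculation gives a barrier of 70.0 kcal/mol in electronic energy above the minimum at the reactant end of the path at ωB97M-V/def2-TZVP//B3LYP-D3(BJ)/def2-SVP in the gas phase. For the whole step it gives a reaction energy of 41.8 kcal/mol in electronic energy between the minima at the two ends of the path at ωB97M-V/def2-TZVP//B3LYP-D3(BJ)/def2-SVP in the gas phase.

I go through the guesses one at a time. On the height of the climb: the blind forecast of 58.0 kcal/mol for the barrier in electronic energy above the minimum at the reactant end of the path at ωB97M-V/def2-TZVP//B3LYP-D3(BJ)/def2-SVP in the gas phase came out 12.0 kcal/mol too low. On the new bond: the blind forecast of 1.85 Å for O1-N7 at the transition state came out 0.10 Å too long, which counts as a hit. On the ring bond: the forecast of 1.95 Å for N7-O4 came out 0.97 Å too short. On the place of the saddle point: the blind forecast that the transition state would be late holds: the saddle point is late.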